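What could the forecaster see, and what stayed hidden from it? It had the drawn structures, the bonds that change, the level and the medium, and it had no number of the calculation. The drawing is this: `Fc1cccc(N2[CH2:6][CH:8]=[CH:9][CH2:7]2)c1>>Fc1cccc(-n2[cH:6][cH:8][cH:9][cH:7]2)c1.[H][H]`.

The step drawn here, read from left to right, is a loss of dihydrogen from a five-membered ring (a 1,4-elimination across the ring).

Read the left side slowly. The ring has five atoms: the nitrogen, C6, C8, C9 and C7. The nitrogen also carries a phenyl ring with one fluorine on it. C6 and C7 flank the nitrogen, and each of them bears two hydrogens. C8 and C9 share the double bond of the ring. The drawing demands this much: H6-C6 breaks, C7-H7 breaks and H6-H7 forms. What can a reader make of that without a computer?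

The forecaster reasoned that both carbon-hydrogen bonds would have to stretch and that the new bond between the hydrogens would compensate only afterwards. It thought the ring would hold the two hydrogens at a suitable distance. The forecaster inferred one figure for the barrier from this. At the saddle point, the carbon-hydrogen bonds should be lengthened and should remain unbroken. The distance between the hydrogens should be close to a finished bond and still longer than one. The forecaster reasoned that the symmetry of the two departing hydrogens would make the transition state central.

Each of these claims needs its own test, and lengths are the plainest place to begin. How far does a carbon-hydrogen bond stretch on the way up? The optimised structures have C7-H7 at 1.11 Å at the reactant end of the path and C7-H7 at 1.50 Å at the transition state. The forecast of 1.55 Å for C7-H7 turned out 0.05 Å too long, which counts as a hit. The bond on the opposite side of the ring needs the same check, with H6-C6 at 1.11 Å at the reactant end of the path and H6-C6 at 1.49 Å at the transition state.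

And the new bond? Its finished form has H6-H7 at 0.76 Å at the product end of the path, and the saddle point has H6-H7 at 1.11 Å at the transition state. As to the distance between the departing hydrogens, the forecast of 1.05 Å for H6-H7 turned out 0.06 Å too short, which counts as a hit.

Is this structure a genuine saddle point, and what moves in it? The calculation finds a single imaginary frequency of 1679i cm-1. Of the stretching of the three forming and breaking bonds in the imaginary mode, H6-H7 makes up 58%.

Distances alone leave open how far each bond has come, and a second measure has to be defined. Here, by bond order is meant the Wiberg bond order in the IAO basis, by charge the IAO charge, at B3LYP-D3(BJ)/def2-SVP. The saddle point has H6-H7 with a bond order of 0.39 at the transition state, H6-C6 with a bond order of 0.49 and C7-H7 with a bond order of 0.48. Within the ring it has C6-C8 with a bond order of 1.22, C9-C7 with a bond order of 1.22 and C8-C9 with a bond order of 1.66. Set against both ends of the path, H6-H7 stands at 40% of its change in bond order. H6-C6 stands at 47% of its change in bond order. C7-H7 stands at 48% of its change in bond order. At the transition state, C7-H7 and H6-C6 are about equally far along. The three forming and breaking bonds have made 45% of their change in bond order on average at the transition state. The blind forecast that the transition state would be central holds: the saddle point is central.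

Does the path hide a resting point on the way? Along the path the bonds change in one stage, and along the path C7-H7 and H6-C6 change together.

What happens to the departing hydrogens themselves? One of them starts with a charge of 0.12 e on H6 at the reactant end of the path and comes to a charge of -0.01 e on H6 at the transition state. The other starts with a charge of 0.12 e on H7 at the reactant end of the path and comes to a charge of -0.01 e on H7 at the transition state.

That leaves the energy, and its terms have to be fixed before any value can mean anything. Here, unless the sentence names something else, read every energy as free energy (harmonic, 1 M) at ωB97M-V/def2-TZVP on geometries from B3LYP-D3(BJ)/def2-SVP in the gas phase and every barrier as measured from the reactant at its lowest located minimum. The two ends of the step are separated by a -0.7 kcal/mol reaction energy in free energy (harmonic, 1 M) between the separate, relaxed molecules of the two sides at ωB97M-V/def2-TZVP//B3LYP-D3(BJ)/def2-SVP in the gas phase.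

Could a surrounding medium alter the climb? The barrier, counted from the reactant at its lowest located minimum, moves by 0.0 kcal/mol on the way from the gas phase into the SMD (solvation model based on density) continuum model of acetonitrile, at B3LYP-D3(BJ)/def2-SVP, in electronic energy: the two values count as about the same. The other medium tried gives this: the barrier, counted from the reactant at its lowest located minimum, moves by 0.3 kcal/mol on the way from the gas phase into the SMD (solvation model based on density) continuum model of toluene, at B3LYP-D3(BJ)/def2-SVP, in electronic energy: the two values count as about the same.

How much hangs on the choice of method? With the saddle point and the minima on both sides kept as optimised at B3LYP-D3(BJ)/def2-SVP, the barrier in free energy (harmonic, 1 M) above the reactant at its lowest located minimum in the gas phase comes to 50.4 kcal/mol at B3LYP-D3(BJ)/def2-SVP, 50.3 kcal/mol at B3LYP-D3(BJ)/def2-TZVP, 50.0 kcal/mol at PBE0-D3(BJ)/def2-SVP, 53.5 kcal/mol at ωB97X-D/def2-TZVP and 51.6 kcal/mol at ωB97M-V/def2-TZVP. The blind forecast of 43.0 kcal/mol for the barrier in free energy (harmonic, 1 M) above the reactant at its lowest located minimum at ωB97M-V/def2-TZVP//B3LYP-D3(BJ)/def2-SVP in the gas phase turned out 8.6 kcal/mol too low.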